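Faced with `CC(C)C[C:7](/[CH:5]=[N:3]/C)=[C:9](\C)[CH3:6]>>CC(C)C/[C:7](=[CH:5]/[NH:3]C)[C:9](C)=[CH2:6]`, the forecaster thought that a hydrogen would travel from a methyl carbon to an imine nitrogen across a conjugated chain. As drawn, from left to right, this step is a [1,5] sigmatropic shift of hydrogen from a methyl group, cis to the imine carbon and facing the lone pair of nitrogen, to the nitrogen of a 1-azadiene, giving a dienamine. The drawing settles the connections. C6 is a methyl carbon on C9, C9 is doubly bonded to C7, C7 carries the isobutyl group and C5, and C5 is doubly bonded to N3, which bears a methyl group. H6-N3 forms and H6-C6 breaks. As drawn, C6-C9 rises to a double bond, C9-C7 drops to a single bond, C7-C5 rises to a double bond and C5-N3 drops to a single bond.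

What would somebody holding only this drawing say about the barrier? The forecaster assumed that the chain would have to bend until the hydrogen could bridge carbon and the nitrogen lone pair, and that such a shift would be slow. It reasoned that the isobutyl and methyl groups would give the transfer little electronic help. The forecaster argued that the more electronegative nitrogen should receive the hydrogen readily, and that the barrier should lie below that of an all-carbon analogue.

And the look of the transition state? The forecaster reasoned that both ends would enjoy comparable delocalization, and it expected a step close to thermoneutral. Such a step should have a central transition state with the hydrogen roughly midway between the two heavy atoms. The forecaster expected H6-C6 to be clearly stretched and H6-N3 to be a little longer than its final value.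

Is there a single saddle point carrying this motion? The optimised structure has a single imaginary frequency of 1775i cm-1. H6-N3 makes up 52% of the stretching of the two forming and breaking bonds in the imaginary mode, and H6-C6 makes up 48% of the stretching of the two forming and breaking bonds in the imaginary mode.

How long is the breaking bond before anything happens? The path opens with H6-C6 at 1.10 Å at the reactant end of the path. What has become of that bond at the saddle point? The computed geometry has H6-C6 at 1.40 Å at the transition state, and the forecast of 1.40 Å for H6-C6 turned out exactly right, which counts as a hit. And the bond that forms? The same structure has H6-N3 at 1.31 Å. The forecast of 1.33 Å for H6-N3 turned out 0.02 Å too long, which counts as a hit. Where does that bond end up? The path closes with H6-N3 at 1.02 Å at the product end of the path.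

Lengths say where the atoms stand, so what does it take to bring them there? Energies are given in electronic energy at B3LYP-D3(BJ)/def2-SVP in the gas phase and a barrier is counted from the minimum at the reactant end of the path, unless something else is named. The calculation gives a 24.7 kcal/mol barrier above the minimum at the reactant end of the path, in electronic energy at B3LYP-D3(BJ)/def2-SVP in the gas phase. The blind forecast of 32.0 kcal/mol for the barrier in electronic energy above the minimum at the reactant end of the path at B3LYP-D3(BJ)/def2-SVP in the gas phase turned out 7.3 kcal/mol too high. What separates the two ends of the path? Here the computed profile has a reaction energy of 1.8 kcal/mol between the minima at the two ends of the path, in electronic energy at B3LYP-D3(BJ)/def2-SVP in the gas phase.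

The remaining question is how far each bond has come, and that needs bond orders and charges: the bond orders are of Wiberg's kind, in the IAO basis and the charges are IAO charges. What of the two bonds to the travelling hydrogen? The optimised structure carries H6-N3 with a bond order of 0.45 at the transition state and H6-C6 with a bond order of 0.44. Along the chain stand C6-C9 with a bond order of 1.33 and C7-C5 with a bond order of 1.33. Beside them stand C9-C7 with a bond order of 1.41 and C5-N3 with a bond order of 1.53. What charge does the hydrogen carry on its way? The calculation has H6 with a charge of 0.15 e at the reactant end of the path and then H6 with a charge of 0.21 e at the transition state. How much of the change in bond order is done at the saddle point? H6-N3 has made 50% of its change in bond order, and H6-C6 has made 54% of its change in bond order. The two forming and breaking bonds have made 52% of their change in bond order on average. Along the path the bonds change in one stage. As to the look of the transition state, the blind forecast that the transition state would be central holds: the saddle point is central.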